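Which bonds have to be made and broken in `C[c:5]1[n:2][n:9][n:8](-c2cccc(-c3cc(F)cc(F)c3)c2)[n:4]1>>C[C:5]#[N+:4][N-:8]c1cccc(-c2cc(F)cc(F)c2)c1.[N:2]#[N:9]`?

As drawn, from left to right, this step is a loss of dinitrogen from a 2,5-disubstituted tetrazole to a nitrile imine.

Two bonds break, C5-N2 and N8-N9, and no bond forms between atoms that were apart in the reactant. Both broken bonds lie in one ring and cut it at two places, so the ring comes apart into two fragments: N2 and N9 leave as a pair, while C5, N4 and N8 stay in the organic product.

What does the ring hold, and what sits on it? The ring is five-membered, with one carbon, C5, and four nitrogens. Going round from C5, the atoms are N2, N9, N8 and N4. C5 carries a methyl group. N8 lies between N9 and N4 and carries the aryl group. N2, N9 and N4 bear no substituent.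

What is the aryl group? It is a benzene ring joined to N8 through one carbon. Meta to that carbon, it bears a second benzene ring, which has two fluorine atoms, each meta to the link between the two rings. Neither benzene ring takes part in the bonds that change.

What is new in the products? In `C[C:5]#[N+:4][N-:8]c1cccc(-c2cc(F)cc(F)c2)c1`, C5-N4 is drawn as a triple bond, with the methyl group on C5, a formal plus charge on N4 and a formal minus charge on N8, which keeps the aryl group. The other product, `[N:2]#[N:9]`, has N9-N2 drawn as a triple bond.

Gas phase, electronic energies, barriers from the minimum at the reactant end of the path; the geometries come from B3LYP-D3(BJ)/def2-SVP. Between B3LYP-D3(BJ)/def2-SVP and ωB97M-V/def2-TZVP this step's barrier moves by +7.4 kcal/mol: from 38.8 kcal/mol to 46.2 kcal/mol. Among the 40 steps of its class computed alike the median move is +7.5 kcal/mol; between +7.2 kcal/mol and +7.8 kcal/mol lie eight of ten: this step lies inside that span. In eight of ten or more of these steps the class's median, added to the barrier at B3LYP-D3(BJ)/def2-SVP, gave the barrier at ωB97M-V/def2-TZVP to within 0.3 kcal/mol: on a next step of the class computed alike allow for that much. For this step too the sum came within the allowance: 46.3 kcal/mol, 0.1 kcal/mol from its barrier at ωB97M-V/def2-TZVP.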